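Before any number is trusted, it pays to see what the drawing alone settles. In the reactant `[H]/[N:7]=[N+:8](\[C-:5]=C)[CH2:4]N` the positively charged nitrogen N8 carries three partners: the imine-type nitrogen N7, which bears a hydrogen; the methylene carbon C4, which bears an amino group; and the carbon C5, drawn with a negative charge and doubly bonded to a terminal methylene group. In the product `[H]/[N:7]=[N:8]\[C:5](=C)[CH2:4]N` the formal charges are gone, and the aminomethyl group sits on C5.

Reading one drawing against the other, the bond C4-N8 breaks and the bond C4-C5 forms. C4, C5 and N8 are the reacting atoms, and at the transition state they make a ring of three atoms. The methylene carbon thus moves from one atom to its direct neighbour.

The drawings leave several things open. Does C4 let go of N8 while it takes hold of C5, or does one change run ahead of the other? Where on the path does the transition state lie? How high is the barrier?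

To answer any of this, two conventions have to be fixed. On bonding, by bond order is meant the Wiberg bond order in the IAO basis. On energies, unless something else is named, an energy here is an electronic energy at B3LYP-D3(BJ)/def2-SVP in the gas phase, and a barrier is counted from the minimum at the reactant end of the path.

What has to be known in the middle of the path is how much bonding C4 keeps to either neighbour. In the calculation, 50% into the stretch of the path in which the bonds change, the electronic energy at B3LYP-D3(BJ)/def2-SVP in the gas phase stands at 33.1 kcal/mol above the minimum at the reactant end of the path; C4-C5 is 2.38 Å long (bond order 0.19), C4-N8 is 2.25 Å long (0.22).

Where, relative to that point, does the top of the profile stand? The computed path answers that the transition state comes at 53% of the stretch of the path in which the bonds change.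

How high is it there? The path's own level yields a 33.3 kcal/mol barrier in electronic energy above the minimum at the reactant end of the path at B3LYP-D3(BJ)/def2-SVP in the gas phase. A sceptic asks for a second opinion on the same geometries, and that opinion is a 37.6 kcal/mol barrier in electronic energy above the minimum at the reactant end of the path at ωB97M-V/def2-TZVP//B3LYP-D3(BJ)/def2-SVP in the gas phase.

Beyond the top, the thing to look at is again the pair of distances from C4, and the bond orders that go with them. The calculation finds that 75% into the stretch of the path in which the bonds change, the electronic energy at B3LYP-D3(BJ)/def2-SVP in the gas phase stands at 19.7 kcal/mol above the minimum at the reactant end of the path; C4-C5 is 2.07 Å long (bond order 0.58), C4-N8 is 2.35 Å long (0.05).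

There remains the question of sequence, which two points of a path do not settle for a careful reader. A sharper measure is where each bond passes the midpoint of its own change. For the bond to nitrogen, C4-N8 is half changed at 30% of the stretch of the path in which the bonds change. For the bond to carbon, C4-C5 is half changed at 70% of that stretch. As for the sequence as a whole, along the path C4-C5 lags behind C4-N8.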